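Given `CCC[c:5]1[n:4][n:3][n:8](C)[n:1]1>>CCC[C:5]#[N+:1][N-:8]C.[N:4]#[N:3]`, how high is the barrier, and what does the transition state look like?

The forecaster's first thought was that the ring would have to surrender its stabilisation before the new triple bond could pay anything back. To follow that thought, read the drawing slowly. The five-membered ring runs C5, N4, N3, N8, N1 and back to C5, with a propyl group on C5 and a methyl group on N8. C5-N4 and N8-N3 break, the N3-N4 pair leaves as dinitrogen, and C5, N1 and N8 remain as an open chain.

The step drawn here, read from left to right, is a loss of dinitrogen from a 2,5-disubstituted tetrazole to a nitrile imine.

Now let us go through the forecaster's reasoning one question at a time. The forecaster judged that the propyl group would be a weak donor, and it judged that the methyl group would do little more. It concluded that neither group should change the character of the step. The barrier estimate should therefore rest on the cost of opening the ring, with the substituents in a minor role. On the position of the saddle point, the forecaster reasoned that the product side should lie uphill. It concluded that the transition state should be late, with both breaking bonds long. The forecaster argued that N8-N3 should stretch the more, since its breaking would let the N3-N4 pair collapse toward a triple bond. It expected C5-N4 to trail slightly.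

With those expectations written down, we can turn to the calculation, and we take the geometry before the energy. The search ends at a saddle point with a single imaginary frequency of 435i cm-1.

Begin with the carbon-nitrogen bond that breaks. The optimised structures have C5-N4 measuring 1.36 Å at the reactant end of the path and C5-N4 measuring 1.81 Å at the transition state.

The forecast of 1.95 Å for C5-N4 is 0.14 Å longer than the calculated value and counts as a hit.

Now take the nitrogen-nitrogen bond that breaks, on the opposite side of the ring. Here the optimised structures have N8-N3 measuring 1.32 Å at the reactant end of the path and N8-N3 measuring 2.13 Å at the transition state.

On this bond, the forecast of 2.05 Å for N8-N3 is 0.08 Å shorter than the calculated value and counts as a hit.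

The motion along the imaginary mode deserves a glance as well, since it tells you how the two bonds share the stretching. Of the stretching of the two breaking bonds in the imaginary mode, C5-N4 makes up 81%.

Next we look at the bonding at the saddle point, and a word on the terms comes in here: bond orders are Wiberg bond orders in the IAO basis and charges are IAO charges, at B3LYP-D3(BJ)/def2-SVP. The ring bonds that are breaking stand like this: the bond order of C5-N4 at the transition state, 0.52, is larger than that of N8-N3, 0.35. The departing pair shows an N3-N4 bond order of 2.50 at the transition state, and the remaining chain shows a C5-N1 bond order of 1.90. The ring nitrogen bearing the methyl group carries a charge of 0.15 e on N8 at the reactant end of the path and a charge of -0.18 e on N8 at the transition state.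

How far along the path does that put the saddle point? C5-N4 stands at 62% of its change in bond order, and N8-N3 stands at 73% of its change in bond order. On average the two breaking bonds stand at 68% of their change in bond order.

The blind forecast that the transition state would be late holds: the transition state is late.

Along the path the bonds change in one stage.

That leaves the energy, and one convention applies from here on: the level is M06-2X/def2-TZVP//B3LYP-D3(BJ)/def2-SVP in the gas phase and the energies are given in electronic energy, unless something else is named; a barrier is counted from the minimum at the reactant end of the path. The two ends of the path are separated by a 22.6 kcal/mol reaction energy in electronic energy between the minima at the two ends of the path at M06-2X/def2-TZVP//B3LYP-D3(BJ)/def2-SVP in the gas phase.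

Now for the barrier you asked about. Keeping the structures of the saddle point and of the minima on both sides as B3LYP-D3(BJ)/def2-SVP gave them, the barrier in electronic energy above the minimum at the reactant end of the path in the gas phase is 43.9 kcal/mol at B3LYP-D3(BJ)/def2-SVP, 49.5 kcal/mol at M06-2X/6-311+G(d,p), 50.7 kcal/mol at ωB97M-V/def2-TZVP, 54.6 kcal/mol at ωB97X-D/def2-SVP and 50.0 kcal/mol at M06-2X/def2-TZVP.

The blind forecast of 43.0 kcal/mol for the barrier in electronic energy above the minimum at the reactant end of the path at M06-2X/def2-TZVP//B3LYP-D3(BJ)/def2-SVP in the gas phase lies 7.0 kcal/mol under the calculated value.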